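`[CH:6]#[N+:7][O-:3].CCN(C)[C:4]#[N:8]`

Which bonds change when this nitrile oxide meets this nitrile, and what does each reacting atom bear in the product?

Read from the structures, C6 of the nitrile oxide bears one hydrogen, O3 bears nothing beyond N7, C4 of the nitrile bears an amino nitrogen with an ethyl group and a methyl group, and N8 bears nothing beyond C4, in the reaction `[CH:6]#[N+:7][O-:3].CCN(C)[C:4]#[N:8]>>CCN(C)[c:4]1[o:3][n:7][cH:6][n:8]1`.

As drawn, from left to right, this step is a 1,3-dipolar cycloaddition of a nitrile oxide to a nitrile.

The nitrile oxide is a chain of three heavy atoms: C6 is joined to N7 by a triple bond, and N7 is joined to O3 by a single bond. N7 carries a formal positive charge and O3 a formal negative charge, and the molecule is neutral overall. Its two reacting ends are C6 and O3, with N7 between them.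

The nitrile has its cyano group, C4 triple-bonded to N8, on a tertiary amino nitrogen, whose other two substituents are the ethyl group and the methyl group. That amino nitrogen holds no hydrogen, and none of its bonds is among those that change. The reacting atoms of this molecule are the two atoms of the cyano group.

Two bonds form, and each joins one molecule to the other. C6-N8 forms between the carbon end of the nitrile oxide and the nitrogen of the cyano group. O3-C4 forms between the oxygen end and the cyano carbon. As drawn, C6-N7 drops to a double bond, and N8-C4 drops to a double bond. No bond breaks as drawn, and no atom leaves: every atom of both molecules ends up in the one product.

The product holds a new five-membered ring with O3, N7, C6, N8 and C4 as its members, and the formal charges on N7 and O3 are gone. In it C6 bears its hydrogen, C4 bears the amino nitrogen, and O3 stands between N7 and C4.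

B3LYP-D3(BJ)/def2-SVP for energies, geometries and harmonic frequencies alike, ideal gases at 298.15 K and 1 atm each; in this class two molecules meet at the saddle point, and barriers count from the separated molecules. The Gibbs free energy of activation is the electronic barrier plus the changes in zero-point energy and thermal enthalpy, plus the entropy term, which is minus the temperature times the change in entropy. 9.5 kcal/mol in electronic energy, 21.4 kcal/mol in free energy: a correction of +11.9 kcal/mol. Two molecules become one unit at the saddle point, so free motion turns into vibration: the entropy term alone comes to +11.5 kcal/mol. Four in five of 56 counted reactions of the class show a correction from +11.7 kcal/mol to +13.6 kcal/mol, median +12.7 kcal/mol; here it lies inside that range. What to try on a further reaction of the class: add 12.7 kcal/mol, allow a margin of 1.0 kcal/mol; at least four cases in five stayed inside that. 9.5 kcal/mol plus 12.7 kcal/mol makes 22.2 kcal/mol; computed: 21.4 kcal/mol; the gap, 0.8 kcal/mol, lies inside the margin.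

How often such an estimate holds was counted on some computed cases of the class; for further cases it may hold less often.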